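At the reactant end of the path there are two separate molecules and no bond has started to change, and the reaction as drawn is `COC(=O)[N-:7][N+:1](C)=[CH2:8].C[CH:6]=[CH2:2]>>COC(=O)[N:7]1[N:1](C)[CH2:8][CH2:2][C@H:6]1C`. As drawn, from left to right, this step is a 1,3-dipolar cycloaddition of an azomethine imine to an alkene.

Take the azomethine imine on its own, `COC(=O)[N-:7][N+:1](C)=[CH2:8]`. Its reacting chain runs C8, N1, N7. C8 is a bare methylene end, with two hydrogens and no other group, and it is joined by a double bond to N1. N1 carries the formal plus charge and a methyl group. N7 carries the formal minus charge and one substituent, a methoxycarbonyl group, so this nitrogen sits directly on a carbonyl carbon that also holds a methoxy group.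

The alkene is propene, `C[CH:6]=[CH2:2]`. Its two reacting atoms are C2 and C6, joined by a double bond. C2 is the terminal methylene end, with two hydrogens and no other group. C6 has one hydrogen and the methyl group.

Now read across to the product, `COC(=O)[N:7]1[N:1](C)[CH2:8][CH2:2][C@H:6]1C`. Two bonds form. C8-C2 forms between the two methylene ends, one from each molecule. N7-C6 forms between the nitrogen bearing the methoxycarbonyl group and the alkene carbon bearing the methyl group. Two more bonds change as drawn: C8-N1 drops to a single bond, and C2-C6 drops to a single bond. No bond breaks outright, and every atom of both molecules ends up in the one product.

Walk round that product and the ring runs through N7, N1, C8, C2 and C6: a ring of five atoms with its two nitrogens adjacent. The formal charges on N1 and N7 are gone as drawn. N1 still holds its methyl group and N7 its methoxycarbonyl group. C8 and C2 are now two plain methylene links in the ring. C6 holds its methyl group and one hydrogen, and it is drawn as a stereocentre with a defined configuration.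

How far have C8-C2 and N7-C6 come at the saddle point, and where does this step stand among its kind?

Energies are electronic, at B3LYP-D3(BJ)/def2-SVP in the gas phase, counted from the complex of the two partners; how far a bond has come means the share made of its change in Wiberg bond order between the path's two ends. The step has a barrier of 6.1 kcal/mol and a reaction energy of -43.3 kcal/mol. The saddle point has C8-C2 at 2.25 Å (bond order 0.33) and N7-C6 at 2.33 Å (bond order 0.24). There the two forming bonds have come 29% of their way on the mean; in its class, 120 steps computed alike, the median is 31% and eight of ten lie between 27% and 34%: this step lies inside that span. These steps split at their median reaction energy, -37.5 kcal/mol: the more downhill half has its saddle points at a median of 31%, the other half at 32%: in this class the two halves do not part clearly; this step is of the more downhill half. Beside two other classes computed alike, from the most downhill on, each with its median reaction energy and the median of how far the bonds have come at its saddle points: this step's class, 120 steps: -37.5 kcal/mol, 31%; a [3,3]-sigmatropic rearrangement of an allylic cyanate or thiocyanate to an isocyanate or isothiocyanate, 162 steps: -29.8 kcal/mol, 38%; an electrocyclic ring opening of a cyclobutenone to a vinylketene, 632 steps: -1.5 kcal/mol, 59%.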